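`C/[N+:9]([CH2-:1])=[CH:3]/c1ccc([N+](=O)[O-])cc1.FC[C:6]#[CH:5]`

Trust the drawing and nothing else for now. Read the left side atom by atom. N9 bears the formal positive charge and a methyl group. It is bonded to two carbons: C1, a methylene end with the formal negative charge, and C3, which N9 holds by a double bond. C3 carries one hydrogen and a phenyl ring with a nitro group para to it. The other reactant has a triple bond, C6-C5. C5 carries a hydrogen and C6 a fluoromethyl group.

The whole step as drawn: `C/[N+:9]([CH2-:1])=[CH:3]/c1ccc([N+](=O)[O-])cc1.FC[C:6]#[CH:5]>>C[N:9]1[CH2:1][CH:5]=[C:6](CF)[C@@H:3]1c1ccc([N+](=O)[O-])cc1`.

As drawn, from left to right, this step is a 1,3-dipolar cycloaddition of an azomethine ylide to an alkyne.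

Which carbon of the triple bond meets which carbon of the other reactant? The labels give it. Two bonds form, C1-C5 and C3-C6. The fluoromethyl group ends up on C6, bonded to C3, the carbon with the nitrophenyl group. C5 keeps its hydrogen and is bonded to C1. C6-C5 is drawn triple on the left of the arrow and double on the right. In the product N9 keeps its methyl group and its bonds to C1 and C3, but C3-N9 has dropped from a double to a single bond. The nitro group and the ring that carries it are drawn alike on both sides. The product as drawn holds a five-membered ring with the nitrogen in it.

The drawing stops at connections; energies and bond orders belong to the calculation. Its terms come with them: the setting, unless another is named: electronic energy, B3LYP-D3(BJ)/def2-SVP, the gas phase, with a barrier measured from the complex of the two partners. For the bonds, the bond orders are of Wiberg's kind, in the IAO basis and the charges are IAO charges.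

Along the path the bonds change in one stage.

Where does the transition state lie? 25% of the stretch of the path in which the bonds change lies before the transition state.

How far have the two forming bonds come at that point? The two forming bonds have made 19% of their change in bond order at the transition state, on average: by that measure (under 40% early, over 60% late) it is early; where it lies on the way, in per cent of the stretch, is another measure.

How high is it? In the calculation that climb comes to a barrier of 5.4 kcal/mol in electronic energy above the complex of the two partners at B3LYP-D3(BJ)/def2-SVP in the gas phase. Beside it stands a barrier of 5.7 kcal/mol in electronic energy above the complex of the two partners at ωB97M-V/def2-TZVP//B3LYP-D3(BJ)/def2-SVP in the gas phase.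

Further along, how far apart stand C3 and C6, and C1 and C5? 49% of the way along the stretch of the path in which the bonds change, the electronic energy at B3LYP-D3(BJ)/def2-SVP in the gas phase lies 2.8 kcal/mol below the complex of the two partners; C3-C6 measures 2.33 Å (bond order 0.40), C1-C5 measures 2.01 Å (0.62).

What remains of those two gaps towards the close of the stretch? 96% of the way along that stretch, the energy lies at -56.6 kcal/mol; C3-C6 measures 1.68 Å (bond order 0.89), C1-C5 measures 1.54 Å (0.99).

The point at 96% of that stretch is not the path's end: its energy stands 16.1 kcal/mol above the minimum at the product end of the path. The calculation gives a reaction energy that comes to -72.7 kcal/mol in electronic energy between the minima at the two ends of the path at B3LYP-D3(BJ)/def2-SVP in the gas phase.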